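The groups at the reacting atoms of `c1ccc(-[c:9]2nc[cH:4][n:7][n:8]2)cc1.CS[C:2]#[CH:1]>>CS[c:2]1[cH:4]cn[c:9](-c2ccccc2)[cH:1]1.[N:7]#[N:8]` are a phenyl ring on C9 of the triazine and a methylthio group on C2 of the alkyne. C1, the other alkyne carbon, and C4 of the triazine each carry one hydrogen. As drawn, from left to right, this step is a Diels-Alder reaction of a triazine or pyridazine with an alkyne in which dinitrogen leaves in the same kinetic step. From the saddle point the path followed at this level leads down to the aromatic ring and dinitrogen and passes the bicyclic adduct's geometry without stopping at a minimum.

The left side holds two molecules. One is a phenyl-substituted triazine, a six-membered ring of three carbons and three nitrogens in which two of the nitrogens are bonded to each other. The other is a terminal alkyne with a sulfur atom on one end, and that sulfur also carries a methyl group. In the triazine, C9 stands between N8 and the ring nitrogen that has no label, while C4 stands between N7 and the ring carbon that has no label. The right side also holds two molecules: a pyridine, which is a six-membered ring of five carbons and one nitrogen, and dinitrogen. Two new bonds join the reacting partners: C9-C1 forms and C4-C2 forms. Two bonds of the triazine ring break: C9-N8 and N7-C4 are lost. N7 and N8 leave as dinitrogen, in which N8-N7 is drawn as a triple bond. C1-C2, drawn as a triple bond in the alkyne, is a ring bond in the pyridine. The pyridine ring runs from its nitrogen through C9, C1, C2, C4 and the unlabelled carbon back to that nitrogen.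

One set of geometries, optimised at B3LYP-D3(BJ)/def2-SVP, serves both levels; all energies are electronic energies in the gas phase; reaction energies are differences between the separate, relaxed molecules of the two sides. This step's reaction energy reads -99.5 kcal/mol at M06-2X/def2-TZVP and -100.6 kcal/mol at ωB97M-V/def2-TZVP: a shift of -1.1 kcal/mol. Over 156 counted steps of this class, the shift has its median at -1.3 kcal/mol; -2.0 kcal/mol to -0.8 kcal/mol holds eight of ten; among those counted, this step lies inside that span. For a further step in this class, take 1.3 kcal/mol off its reaction energy at M06-2X/def2-TZVP to estimate the one at ωB97M-V/def2-TZVP, with a margin of 0.7 kcal/mol, as far as that span reaches from the median; such a margin covers the move from one level to the other and says nothing of the error left at the second. Applied to this step, the rule turns -99.5 kcal/mol into -100.8 kcal/mol (less 1.3 kcal/mol); at ωB97M-V/def2-TZVP the calculation gives -100.6 kcal/mol, a gap of 0.2 kcal/mol, inside the margin.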